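The forecaster thought of a six-centre fragmentation on seeing `C[CH2:7][C@@H:3](O)[CH2:2][OH:1]>>C/[CH:7]=[CH:3]\O.[O:1]=[CH2:2].[H][H]`. I start with what the drawing gives. Read along the labels, the chain runs from H7 on C7 to C3, then to C2, then to O1, with H1 at the far end. C7 also carries the methyl group, and C3 carries the other hydroxyl group. Three bonds break: C7-H7, C3-C2 and O1-H1. One bond forms: H7-H1. C7-C3 rises to a double bond, and so does C2-O1. The reacting atoms form a ring of six: H7, C7, C3, C2, O1 and H1. C2 and O1 leave as formaldehyde, C7 and C3 end up as the two carbons of the enol, and the two hydrogens leave as dihydrogen.

The forecaster pictured electrons running round that ring. The carbon-carbon bond would become the double bond of the enol, and the carbon-oxygen single bond would become the carbonyl. The forecaster assumed that nothing ionic would be involved. No substituent should offer strong stabilisation. The forecaster reasoned that three bonds break and only one strong bond forms. The products should lie far above the diol, and the step should be strongly endothermic. The forecaster concluded that the barrier must stand above those of ordinary pericyclic rearrangements. To the forecaster, extrusions of dihydrogen from saturated chains would rank among the hardest thermal steps.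

The look of the saddle point was argued from the same energy. The forecaster expected a late saddle point that would resemble the products. The forecaster pictured C3-C2 largely gone and both double bonds substantially formed. The new hydrogen molecule should already be compact, and O1-H1 should be well extended. The forecaster guessed a figure for each of these two distances.

Now the calculation. What follows is electronic energy at ωB97M-V/def2-TZVP on geometries from B3LYP-D3(BJ)/def2-SVP in the gas phase wherever nothing else is named, with each barrier counted from the minimum at the reactant end of the path. The path runs in one stage, and the calculation assigns the structure at the top a single imaginary frequency of 1107i cm-1. Which atoms carry that motion? Of the stretching of the four forming and breaking bonds in the imaginary mode, O1-H1 makes up 39%, and of the stretching of the four forming and breaking bonds in the imaginary mode, C7-H7 makes up 36%. Then the other two: of the stretching of the four forming and breaking bonds in the imaginary mode, H7-H1 makes up 21%, and of the stretching of the four forming and breaking bonds in the imaginary mode, C3-C2 makes up 4%.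

Next, what the whole step costs: the calculation arrives at a reaction energy in electronic energy between the minima at the two ends of the path at ωB97M-V/def2-TZVP//B3LYP-D3(BJ)/def2-SVP in the gas phase that comes to 50.8 kcal/mol. For the height of the climb, the computed path has a 95.2 kcal/mol barrier in electronic energy above the minimum at the reactant end of the path at ωB97M-V/def2-TZVP//B3LYP-D3(BJ)/def2-SVP in the gas phase. The blind forecast of 75.0 kcal/mol for the barrier in electronic energy above the minimum at the reactant end of the path at ωB97M-V/def2-TZVP//B3LYP-D3(BJ)/def2-SVP in the gas phase lies 20.2 kcal/mol under the calculated value.

On to the distances, with the pair of hydrogens to begin: the path has H7-H1 measuring 0.76 Å at the product end of the path and H7-H1 measuring 0.90 Å at the transition state. The forecast of 1.02 Å for H7-H1 is 0.12 Å longer than the calculated value. The oxygen side shows O1-H1 measuring 0.97 Å at the reactant end of the path and O1-H1 measuring 1.38 Å at the transition state. For this distance, the forecast of 1.35 Å for O1-H1 is 0.03 Å shorter than the calculated value and counts as a hit. The carbon that gives up H7 shows C7-H7 measuring 1.11 Å at the reactant end of the path and C7-H7 measuring 1.59 Å at the transition state. The carbon-carbon bond in the chain shows C3-C2 measuring 1.53 Å at the reactant end of the path and C3-C2 measuring 2.21 Å at the transition state.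

Bond orders and charges come next. By bond order is meant the Wiberg bond order in the IAO basis, by charge the IAO charge, at B3LYP-D3(BJ)/def2-SVP. The hydrogen leaving oxygen goes in as H1 with a charge of 0.34 e at the reactant end of the path and appears as H1 with a charge of 0.14 e at the transition state. The hydrogen leaving carbon goes in as H7 with a charge of 0.10 e at the reactant end of the path and appears as H7 with a charge of -0.05 e at the transition state. The oxygen that gives up H1 shows O1 with a charge of -0.53 e at the reactant end of the path and O1 with a charge of -0.41 e at the transition state. The carbon that gives up H7 shows C7 with a charge of -0.24 e at the reactant end of the path and C7 with a charge of -0.15 e at the transition state.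

The three bonds that break show a C7-H7 bond order of 0.30, a C3-C2 bond order of 0.36 and an O1-H1 bond order of 0.31. The bond order of C7-H7 at the transition state, 0.30, is smaller than that of C3-C2, 0.36. The new bond shows an H7-H1 bond order of 0.56 at the transition state, and the two double bonds in the making show a C7-C3 bond order of 1.44 and a C2-O1 bond order of 1.53.

How far has each bond come? C7-H7 stands at 68% of its change in bond order, and O1-H1 stands at 65% of its change in bond order. C7-H7 and O1-H1 are about equally far along at the transition state, and along the path C7-H7 and O1-H1 change together. For the remaining pair, C3-C2 stands at 64% of its change in bond order at the transition state, and H7-H1 stands at 57% of its change in bond order. The four forming and breaking bonds have made 64% of their change in bond order on average. Where the saddle point lies along the path is the last question: the blind forecast that the transition state would be late holds: the saddle point is late.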